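How do these two molecules join up, and how high is the barrier they have to cross?

Good question, so let us take it slowly and begin with the bonds to be made and broken in the step `[CH:7]#[N+:5][S-:8].C1C[CH:1]=[C:2](C2OCCO2)C1>>C1C[C@H:1]2[S:8][N:5]=[CH:7][C@@:2]2(C2OCCO2)C1`. Two bonds have to form, C7-C2 and S8-C1, and no bond is drawn as breaking. C2-C1 drops to a single bond. C7-N5 is drawn triple on the left and double on the right.

Now look at each partner in turn. In `[CH:7]#[N+:5][S-:8]` a chain of three heavy atoms runs from C7, which bears one hydrogen, through N5, with its formal positive charge, to S8, with its formal negative charge. The other partner, `[CH:1]1=[C:2](C2OCCO2)CCC1`, is a five-membered carbocycle. Its double bond joins C1, which bears a hydrogen, to C2, which bears a second ring holding two oxygens. C7 bonds to C2 and S8 bonds to C1, so the two ends of the chain close onto the two ends of the double bond. The drawn product has a new five-membered ring containing sulfur and nitrogen, fused to the carbocycle. In that product N5 stands between S8 and C7, C1 carries S8 and keeps its hydrogen, and C2 is bonded to four carbons.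

The step drawn here, read from left to right, is a 1,3-dipolar cycloaddition of a nitrile sulfide to an alkene.

The drawing alone leaves open where the top of the path lies and what its height is, and those answers have to come from the calculation. Two conventions come in here. Barriers are counted from the complex of the two partners; unless something else is named they are given in electronic energy, in the gas phase, at B3LYP-D3(BJ)/def2-SVP. Bond orders are Wiberg bond orders in the IAO basis.

Where along the path does the transition state lie? The transition state lies at 28% of the stretch of the path in which the bonds change. Keep C7, C2, S8 and C1 in view at that spot. 28% into the stretch of the path in which the bonds change, the electronic energy at B3LYP-D3(BJ)/def2-SVP in the gas phase stands at 13.7 kcal/mol above the complex of the two partners; C7-C2 is 2.23 Å long (bond order 0.26), S8-C1 is 2.85 Å long (0.23).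

How high is the top? The climb comes out as a 13.7 kcal/mol barrier in electronic energy above the complex of the two partners at B3LYP-D3(BJ)/def2-SVP in the gas phase. Right beside it comes a 15.5 kcal/mol barrier in electronic energy above the complex of the two partners at ωB97M-V/def2-TZVP//B3LYP-D3(BJ)/def2-SVP in the gas phase.

How far have the two forming bonds come at the transition state? The two forming bonds have made 26% of their change in bond order at the transition state, on average: by that measure (under 40% early, over 60% late) it is early; where it lies on the way, in per cent of the stretch, is another measure. Along the path the bonds change in one stage.

Now take the same pair, C7-C2 and S8-C1, on the other side of the top. 98% into the stretch of the path in which the bonds change, the electronic energy at B3LYP-D3(BJ)/def2-SVP in the gas phase stands at 25.2 kcal/mol below the complex of the two partners; C7-C2 is 1.54 Å long (bond order 0.95), S8-C1 is 2.12 Å long (0.87).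

Note that the point at 98% of that stretch is not the path's end: its energy stands 12.3 kcal/mol above the minimum at the product end of the path. The step as a whole has a -37.5 kcal/mol reaction energy in electronic energy between the minima at the two ends of the path at B3LYP-D3(BJ)/def2-SVP in the gas phase. On the same geometries the more reliable ωB97M-V/def2-TZVP gives this step a reaction energy of -46.9 kcal/mol.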